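In `ClC=[C:8]=[O:1]` a chlorine atom and a hydrogen atom sit on the carbon next to C8, and C8 also carries O1. In `O=[C:2]=[CH:6]C(F)(F)F` C6 bears a hydrogen atom and a trifluoromethyl group and stands next to C2, which also carries a carbonyl oxygen. The product drawn from these two molecules is `O=[C:2]1[O:1]/[C:8](=C\Cl)[C@H:6]1C(F)(F)F`. The step drawn here, read from left to right, is a [2+2] cycloaddition of two ketenes to a 4-alkylidene beta-lactone (the diketene type).

Both partners are ketenes, and each holds a carbon flanked by two double bonds: C8 in the chlorine-bearing molecule and C2 in the molecule with the trifluoromethyl group. The chlorine-bearing ketene reacts through C8 and O1, the atoms of its carbon-oxygen double bond. The other ketene reacts through C6 and C2, the atoms of its carbon-carbon double bond. The remaining double bond of each ketene stays a double bond as drawn: in one molecule it joins C8 to the chlorine-bearing carbon, and in the other it joins C2 to its carbonyl oxygen. Two bonds form between the molecules. C6-C8 is a new carbon-carbon bond, and C2-O1 is a new carbon-oxygen bond. Within the partners, C6-C2 drops to a single bond, and C8-O1 drops to a single bond. All atoms of both reactants remain in the product, which contains a new four-membered ring of C2, O1, C8 and C6. In that ring C2 bears the carbonyl oxygen, C8 bears the exocyclic double bond to the chlorine-bearing carbon, and C6 bears the hydrogen atom and the trifluoromethyl group as a stereocentre.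

Geometries from B3LYP-D3(BJ)/def2-SVP; on them electronic energies in the gas phase, barriers from the separated molecules. From B3LYP/def2-SVP to B3LYP-D3(BJ)/def2-SVP this step's barrier goes from 24.3 kcal/mol to 19.0 kcal/mol: by -5.3 kcal/mol. Eight of ten of the 266 steps of its class computed alike show a move between -7.6 kcal/mol and -4.8 kcal/mol, with a median of -6.1 kcal/mol: this step lies inside that span. A next step of this class computed alike: its barrier at B3LYP/def2-SVP plus the class's median, give or take 1.5 kcal/mol, is what to expect at B3LYP-D3(BJ)/def2-SVP: it held in eight of ten or more of these steps. For this step the sum is 18.2 kcal/mol and the barrier at B3LYP-D3(BJ)/def2-SVP 19.0 kcal/mol: 0.8 kcal/mol apart, within the allowance.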